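`O=[C:5]1NN[C:7](O)=[CH:3][CH2:2]1`

C7-C5 forms and C2-C5 breaks: those are the two bonds that have to be dealt with. The starting material is `O=[C:5]1NN[C:7](O)=[CH:3][CH2:2]1`, a six-membered ring in which the carbonyl carbon C5 is tied to the methylene carbon C2, and C2 is joined through C3 to C7, the carbon that bears the hydroxyl group. In the product, `O=[C:5]1NN[C:7]1(O)[CH:3]=[CH2:2]`, C5 has let go of C2 and is attached to C7. The drawn ring is now four-membered. C7-C3 drops to a single bond. C2-C3 rises to a double bond, so C3 and C2 hang off the small ring as a vinyl group. In plain terms the acyl carbon hops from one end of a three-carbon unit to the other end.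

At the saddle point the reacting atoms C5, C2, C3 and C7 form a ring of four atoms. The saddle point and the minima on both sides of it were optimised at B3LYP-D3(BJ)/def2-SVP in the gas phase.

What does a bench chemist want to learn from this? How high is the barrier for the acyl shift? And what number comes out when the same structures are handed to the other two methods?

A word on conventions comes before any number: energies are given in electronic energy at B3LYP-D3(BJ)/def2-SVP in the gas phase, unless something else is named, and a barrier is counted from the minimum at the reactant end of the path.

As for the height of the step, keeping the structures of the saddle point and of the minima on both sides as B3LYP-D3(BJ)/def2-SVP gave them, the barrier in electronic energy above the minimum at the reactant end of the path in the gas phase is 87.1 kcal/mol at B3LYP-D3(BJ)/def2-SVP, 94.1 kcal/mol at M06-2X/def2-TZVP and 92.3 kcal/mol at ωB97M-V/def2-TZVP.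

The reaction energies are a separate matter. The geometry's own level yields a 30.8 kcal/mol reaction energy in electronic energy between the minima at the two ends of the path at B3LYP-D3(BJ)/def2-SVP in the gas phase. Next in line stands a 28.9 kcal/mol reaction energy in electronic energy between the minima at the two ends of the path at M06-2X/def2-TZVP//B3LYP-D3(BJ)/def2-SVP in the gas phase. The third value is a 26.7 kcal/mol reaction energy in electronic energy between the minima at the two ends of the path at ωB97M-V/def2-TZVP//B3LYP-D3(BJ)/def2-SVP in the gas phase.

Now the shifts of the barrier against the geometry's own level, in the same order. Going from B3LYP-D3(BJ)/def2-SVP to M06-2X/def2-TZVP//B3LYP-D3(BJ)/def2-SVP, in electronic energy in the gas phase, raises the barrier, counted from the minimum at the reactant end of the path, by 7.0 kcal/mol. Going from B3LYP-D3(BJ)/def2-SVP to ωB97M-V/def2-TZVP//B3LYP-D3(BJ)/def2-SVP, in electronic energy in the gas phase, raises the barrier, counted from the minimum at the reactant end of the path, by 5.2 kcal/mol.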